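In `C/[N:8]=[N+:6](\C)[N-:3]c1ccccc1F.C[C:4]#[CH:1]>>C[N:8]1[N:6](C)[N:3](c2ccccc2F)[C:4](C)=[CH:1]1`, a methyl group sits on N8, a second methyl group on N6 and an ortho-fluorophenyl group on N3, while a methyl group sits on C4 and a hydrogen on C1.

The step drawn here, read from left to right, is a 1,3-dipolar cycloaddition of an azimine to an alkyne.

The azimine `C/[N:8]=[N+:6](\C)[N-:3]c1ccccc1F` is built on a chain of three nitrogen atoms, N8, N6 and N3, and its drawing carries two formal charges: plus on N6 and minus on N3. N8 and N6 share a double bond. The alkyne `[CH:1]#[C:4]C` is propyne, a chain of three carbon atoms in which the triple bond joins the terminal carbon C1 to the internal carbon C4. The product `C[C:4]1=[CH:1][N:8](C)[N:6](C)[N:3]1c1ccccc1F` is a single molecule with a five-membered ring of three nitrogen atoms and two carbon atoms, and it is drawn with no formal charge. Two molecules stand on the reactant side and one on the product side. Two bonds form: N8-C1, between the methyl-bearing end of the nitrogen chain and the hydrogen-bearing alkyne carbon, and N3-C4, between the aryl-bearing end of the chain and the methyl-bearing alkyne carbon. The two ends of the chain differ, and so do the two alkyne carbons, so two pairings can be drawn, and this product carries the one named by these new bonds. The drawing shows no bond lost outright. N8-N6 drops to a single bond, and C1-C4 goes from a triple bond to a double bond.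

For both reaction energies the reactant side's energy is taken off the product side's: a difference between the separate, relaxed molecules of the two sides; the class is one in which two molecules become one; energies, geometries and harmonic frequencies alike come from B3LYP-D3(BJ)/def2-SVP, gas phase; 298.15 K, every species an ideal gas at 1 atm. The correction of this step is +16.7 kcal/mol: its reaction energy is -54.0 kcal/mol in electronic energy and -37.3 kcal/mol in free energy. The entropy term alone comes to +13.8 kcal/mol: the product is one molecule where two moved and turned freely, and that motion is now vibration; the remaining +2.9 kcal/mol of the correction comes from zero-point energy and thermal enthalpy. Whatever the class, over 22,021 computed steps in which two molecules become one, the largest with 28 non-hydrogen atoms, the median correction is +18.1 kcal/mol, four in five from +16.1 kcal/mol to +19.7 kcal/mol; where no class is known, add 18.1 kcal/mol to the electronic reaction energy and keep a margin of 2.0 kcal/mol. That count is mostly of cycloadditions, though, and a whole class of any kind can lie outside its margin, often at about 15 kcal/mol. +17.3 kcal/mol is the median correction of 413 counted steps of this one class; four in five of them lie from +15.5 kcal/mol to +18.9 kcal/mol; this step lies inside that range. On a further step of the class the estimate of the reaction energy in free energy is its electronic reaction energy plus 17.3 kcal/mol, give or take 1.8 kcal/mol, that range's farthest reach from its median; both margins are on the correction between the two kinds of energy, neither on the level's own error. This step by the coarser rule: -35.9 kcal/mol, against -37.3 kcal/mol from the calculation, a gap of 1.4 kcal/mol, inside that rule's margin of 2.0 kcal/mol. The class's rule, worked likewise: -54.0 kcal/mol plus 17.3 kcal/mol gives -36.7 kcal/mol, 0.6 kcal/mol from the computed -37.3 kcal/mol, inside the class's margin of 1.8 kcal/mol; here the class's rule comes nearer.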